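Start with what you can read off the drawing, the groups on and next to the reacting atoms: `c1ccc(C[NH2+:4][BH3-:5])cc1.C[CH:3]=[O:7]>>c1ccc(C[NH:4][BH2:5])cc1.C[CH2:3][OH:7]`. The step drawn here, read from left to right, is a transfer of two hydrogens from an amine borane to a carbonyl group.

Which molecule is which? One is the amine borane. Its nitrogen, N4, bears a benzyl group, two hydrogens, one of them H4, and the boron B5. That boron bears three hydrogens, one of them H5. The benzyl group is a methylene joined to a phenyl ring of six carbons. As drawn, N4 carries a formal positive charge and B5 a formal negative charge. The other molecule is acetaldehyde. Its carbon C3 bears a methyl group and one hydrogen, and a double bond joins it to O7, which bears nothing else.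

What has to change? Count the bonds. Two break, H4-N4 and B5-H5. Two form, H4-O7 and H5-C3. You can see that H4 and H5 start on neighbouring atoms, N4 and B5, and end on neighbouring atoms, O7 and C3. C3-O7 drops to a single bond. The drawing has one arrow and no intermediate.

And what is new on the right? You now have ethanol, where C3 bears the former H5 beside its first hydrogen and O7 bears the former H4. The boron compound carries no formal charges, and in it N4 bears one hydrogen and B5 bears two.

Gas phase, electronic energies, barriers from the complex of the two partners; the geometries come from B3LYP-D3(BJ)/def2-SVP. A complex of the two molecules lies 13.4 kcal/mol below them at B3LYP-D3(BJ)/def2-SVP, and the saddle point 1.5 kcal/mol below them: counted from the separated molecules the barrier would be negative, so the barriers here count from the complex. Keep basis-set superposition in mind: with a double-zeta basis, partners that sit close use each other's basis functions, so the complex and the saddle point both come out a few kcal/mol too low relative to the separated molecules. The barrier of this step: 11.9 kcal/mol at B3LYP-D3(BJ)/def2-SVP; 13.0 kcal/mol at B3LYP-D3(BJ)/def2-TZVP; the move, +1.1 kcal/mol. The class's own record, 155 steps computed alike: a median move of +1.4 kcal/mol, eight of ten from +0.7 kcal/mol to +1.9 kcal/mol: this step lies inside that span. What to allow for on a next step of this class computed alike: 0.7 kcal/mol around the barrier at B3LYP-D3(BJ)/def2-SVP with the class's median added, as in eight of ten or more of these steps. On this step itself 11.9 kcal/mol with the median added gives 13.3 kcal/mol, 0.3 kcal/mol from the 13.0 kcal/mol at B3LYP-D3(BJ)/def2-TZVP: within that allowance; without the median added the miss is 1.1 kcal/mol; this step is one of the 155 steps counted.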